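At the reactant end of the path the molecule is an open chain, and this review of one case starts from the reaction as drawn, `C/[N:2]=[CH:9]/[C:8](F)=[N+:5]=[N-:6]>>C[n:2]1[cH:9][c:8](F)[n:5][n:6]1`. As drawn, from left to right, this step is a ring closure of an alpha-diazoimine to a 1,2,3-triazole.

Read from left to right, the chain begins with the methyl group on N2. N2 is the imine nitrogen, joined by the double bond N2-C9 to C9, which carries one hydrogen. C9 is joined by a single bond to C8. C8 carries the fluorine and the diazo group, whose nitrogen atoms are N5 and N6, with N6 at the terminus. The reactant holds no ring.

The five atoms N2, C9, C8, N5 and N6 form an unbroken sequence, so a ring can close between its two ends. In the drawn product these five atoms make up a five-membered ring. The methyl group stays on N2, the fluorine stays on C8, and C9 keeps its hydrogen. One new bond is needed: N2-N6 forms and closes the ring. No bond breaks as drawn. C9-C8, C8-N5, N2-C9 and N5-N6 lie in the ring as well, and each is drawn differently on the two sides of the arrow.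

The drawing gives the beginning and the end, and it is silent on what lies between them. Several questions therefore stay open. Where on the path does the transition state lie? How high is the barrier that leads to it? Does the path run in a single stage or in more than one?

For what follows, energies are given in electronic energy at B3LYP-D3(BJ)/def2-SVP in the gas phase, unless something else is named, and a barrier is counted from the minimum at the reactant end of the path. In the same way, by bond order is meant the Wiberg bond order in the IAO basis, by charge the IAO charge.

The terminal atom N6 bears the formal negative charge as drawn, and N5 bears the formal positive charge. The partner of N6 across the chain is N2. The separation of these two atoms is the quantity to look at along the path. 24% into the stretch of the path in which the bonds change, the electronic energy at B3LYP-D3(BJ)/def2-SVP in the gas phase stands at 6.0 kcal/mol above the minimum at the reactant end of the path; N2-N6 is 2.41 Å long (bond order 0.28).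

The position of the saddle point comes next. The transition state comes at 24% of the stretch of the path in which the bonds change. Judged by how far the bond changes have come, the transition state is early.

How high is the climb to it? The calculation gives a 6.0 kcal/mol barrier in electronic energy above the minimum at the reactant end of the path at B3LYP-D3(BJ)/def2-SVP in the gas phase. Beside that figure stands a 7.9 kcal/mol barrier in electronic energy above the minimum at the reactant end of the path at ωB97M-V/def2-TZVP//B3LYP-D3(BJ)/def2-SVP in the gas phase.

As for the shape of the profile, the path runs in one stage.

Where on the path does N2-N6 reach the middle of its change? N2-N6 is half changed at 62% of the stretch of the path in which the bonds change.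

Beyond that place the same two atoms, N2 and N6, remain the pair to follow. 76% into the stretch of the path in which the bonds change, the electronic energy at B3LYP-D3(BJ)/def2-SVP in the gas phase stands at 6.3 kcal/mol below the minimum at the reactant end of the path; N2-N6 is 1.73 Å long (bond order 0.89). At 76% of that stretch the path is not yet at its end: the energy there lies 25.8 kcal/mol above the minimum at the product end of the path. The calculation finds a reaction energy in electronic energy between the minima at the two ends of the path at B3LYP-D3(BJ)/def2-SVP in the gas phase that comes to -32.1 kcal/mol.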